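In `O=[C:8]=[C:4](Cl)Cl` two chlorines sit on C4, and C4 is double-bonded to C8, which carries the oxygen. In `Cl[C:1]#[CH:7]` one chlorine sits on C1, and C1 is triple-bonded to C7, which carries the hydrogen. The reaction as drawn is `O=[C:8]=[C:4](Cl)Cl.Cl[C:1]#[CH:7]>>O=[C:8]1[C:4](Cl)(Cl)[CH:7]=[C:1]1Cl`. The step drawn here, read from left to right, is a [2+2] cycloaddition of a ketene with an alkyne to a cyclobutenone. Two bonds form, C8-C1 and C4-C7. C4-C8 drops to a single bond. C1-C7 stands triple on the left and double on the right. The product `O=C1C(Cl)=CC1(Cl)Cl` holds a four-membered ring.

From these structures one would expect C8 to be the electrophilic centre of the ketene. The two chlorines on C4 should pull electron density away and leave C8 still poorer in electrons. The alkyne should be electron-poor as well because of its chlorine. The forecaster reasoned that the polar character of the encounter would therefore be moderate. The barrier was expected to lie above that of a ketene meeting an electron-rich alkene and below that of a pericyclic reaction lacking polar assistance. The first real bonding should arise between the alkyne and C8. The forecaster pictured C4 as shielded by its chlorines and expected it to reach C7 only after the alkyne had rotated. The forecaster reasoned that C8-C1 would therefore change before C4-C7. No intermediate should intervene, since charge separation should be relieved continuously as C4 swung towards C7. The path should run in a single stage through a single transition state. The first bond should be only partly made there and the second hardly started, so the forecaster concluded that the transition state would sit in the middle of the path.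

What follows is electronic energy at B3LYP-D3(BJ)/def2-SVP in the gas phase wherever nothing else is named, with each barrier counted from the complex of the two partners. By bond order is meant the Wiberg bond order in the IAO basis.

Where does the transition state lie? The transition state lies at 14% of the stretch of the path in which the bonds change. Across C8-C1 and C4-C7, at 14% of the stretch of the path in which the bonds change the electronic energy at B3LYP-D3(BJ)/def2-SVP in the gas phase is 21.2 kcal/mol above the complex of the two partners, with C4-C7 at 2.84 Å (bond order 0.12), C8-C1 at 1.83 Å (0.45). For this climb the calculation gives a barrier in electronic energy above the complex of the two partners at ωB97M-V/def2-TZVP//B3LYP-D3(BJ)/def2-SVP in the gas phase that comes to 26.1 kcal/mol. The path itself has a barrier in electronic energy above the complex of the two partners at B3LYP-D3(BJ)/def2-SVP in the gas phase that comes to 21.2 kcal/mol. The blind forecast of 22.0 kcal/mol for the barrier in electronic energy above the complex of the two partners at B3LYP-D3(BJ)/def2-SVP in the gas phase lies 0.8 kcal/mol over the calculated value and counts as a hit.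

Next, the place of this saddle point among the bond changes. The blind forecast that the transition state would be central does not hold: the two forming bonds have made 29% of their change in bond order at the transition state, on average: by that measure (under 40% early, over 60% late) it is early; where it lies on the way, in per cent of the stretch, is another measure.

Do the two new bonds change together or one after the other? The blind forecast that C8-C1 would change before C4-C7 along the path holds: along the path C4-C7 lags behind C8-C1. C8-C1 is half changed at 15% of the stretch of the path in which the bonds change, and C4-C7 is half changed at 72% of that stretch. The blind forecast that the path would run in one stage does not hold: the path runs in two stages through a single transition state, with no minimum between them.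

Attention now goes to C4-C7: at 99% of the stretch of the path in which the bonds change the electronic energy at B3LYP-D3(BJ)/def2-SVP in the gas phase is 14.4 kcal/mol below the complex of the two partners, with C4-C7 at 1.65 Å (bond order 0.92), C8-C1 at 1.48 Å (0.96). The point at 99% of that stretch is not the path's end: its energy stands 43.2 kcal/mol above the minimum at the product end of the path. The calculation finds a reaction energy in electronic energy between the minima at the two ends of the path at B3LYP-D3(BJ)/def2-SVP in the gas phase that comes to -57.6 kcal/mol.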